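Which bonds have to break and which have to change in `C[c:3]1[n:1][n:2][n:5](-c2ccccc2)[n:8]1>>C[C:3]#[N+:8][N-:5]c1ccccc1.[N:1]#[N:2]`, and how high is the barrier of that step?

The step drawn here, read from left to right, is a loss of dinitrogen from a 2,5-disubstituted tetrazole to a nitrile imine.

C3-N1 and N5-N2 are the two bonds that break. Two further bonds stay in place and change in order: C3-N8 and N2-N1. Neither product holds a bond between atoms that the tetrazole has not already joined, and the list of changes contains no new bond.

Now look at the reactant that carries these bonds. It is a single five-membered ring of one carbon and four nitrogens, and going round it you meet C3, N1, N2, N5 and N8, and then C3 again. C3 is the one ring carbon and bears a methyl group. N5 bears a phenyl group. N1, N2 and N8 bear no substituent. As drawn, the tetrazole carries no formal charge. N1 and N2 are neighbours in the ring, and each is tied to the rest of the ring by one of the two bonds that break: N1 to C3, N2 to N5. C3 and N5 are not neighbours; N8 stands between them. None of the bonds that change lies in the methyl group or in the phenyl ring.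

Cutting the ring at those two places gives two molecules. N1 and N2 make up dinitrogen, joined by a triple bond and bearing nothing else. The other product is an open chain, new in three respects: C3-N8 is drawn as a triple bond, N8 bears a formal positive charge, and N5 bears a formal negative charge.

Counted from the minimum at the reactant end of the path: electronic energies, gas phase, geometries from B3LYP-D3(BJ)/def2-SVP throughout.

The barrier of this step: 45.6 kcal/mol at M06-2X/def2-TZVP; 46.9 kcal/mol at ωB97M-V/def2-TZVP; the move, +1.3 kcal/mol.

Among the 40 steps of its class computed alike the median move is +1.3 kcal/mol; between +0.4 kcal/mol and +1.5 kcal/mol lie eight of ten: this step lies inside that span.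

For a next step of this class computed alike: add the class's median to the barrier at M06-2X/def2-TZVP and allow for 0.9 kcal/mol: so near the sum came to the barrier at ωB97M-V/def2-TZVP in eight of ten or more of these steps.

On this step itself 45.6 kcal/mol with the median added gives 46.9 kcal/mol, 0.0 kcal/mol from the 46.9 kcal/mol at ωB97M-V/def2-TZVP: within that allowance.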